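Structures first. The reaction as drawn is `FC(F)c1cc[c:6]([N:3]=[N+:5]=[N-:8])[n:1]c1>>FC(F)c1cc[c:6]2[n:3][n:5][n:8][n:1]2c1`. I read the left side. A pyridine ring carries an azide group on C6. C6 is bonded to the ring nitrogen N1, so the azide sits right next to that nitrogen. The azide chain runs from C6 through N3 and N5 to N8. N5 carries the formal plus charge and N8 the formal minus charge. A difluoromethyl group sits on the ring carbon across from C6. It is bonded to none of the labelled atoms.

Now the right side. One molecule goes in and one comes out. The open chain is gone. A five-membered ring of four nitrogens and one carbon is fused to the six-membered ring. The two rings share C6 and N1. N1 is now bonded to three atoms: C6, N8 and a ring carbon. The difluoromethyl group stays where it was.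

The step drawn here, read from left to right, is an azide-tetrazole ring closure.

I count the bonds. One bond forms: N1-N8. None breaks. The end of the chain closes onto the ring nitrogen. N1-N8 is the bond I will watch. The bond orders are of Wiberg's kind, in the IAO basis and the charges are IAO charges. By those orders, C6-N3 goes up and N5-N8 goes down.

Now I set out what is open. Where on the stretch in which the bonds change does the transition state lie? In how many stages do the bonds change? How high is the barrier? Where does the reaction energy land?

I need a scale for the energies. The level is B3LYP-D3(BJ)/def2-SVP in the gas phase and the energies are given in electronic energy, unless something else is named; a barrier is counted from the minimum at the reactant end of the path.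

I start with the position of the transition state. The transition state comes at 48% of the stretch of the path in which the bonds change. There I look at the gap between N8 and N1. 48% into the stretch of the path in which the bonds change, the electronic energy at B3LYP-D3(BJ)/def2-SVP in the gas phase stands at 20.9 kcal/mol above the minimum at the reactant end of the path; N1-N8 is 1.97 Å long (bond order 0.46). I place that on the whole change. Judged by how far the bond changes have come, the transition state is early.

Now the height of the climb. The climb comes out as a 20.9 kcal/mol barrier in electronic energy above the minimum at the reactant end of the path at B3LYP-D3(BJ)/def2-SVP in the gas phase. Beside it stands a 20.4 kcal/mol barrier in electronic energy above the minimum at the reactant end of the path at ωB97M-V/def2-TZVP//B3LYP-D3(BJ)/def2-SVP in the gas phase.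

And the stages? Along the path the bonds change in one stage.

I move on along the stretch and read N1-N8 once again. 99% into the stretch of the path in which the bonds change, the electronic energy at B3LYP-D3(BJ)/def2-SVP in the gas phase stands at 6.3 kcal/mol above the minimum at the reactant end of the path; N1-N8 is 1.42 Å long (bond order 1.11). The point at 99% of that stretch is not the path's end: its energy stands 3.9 kcal/mol above the minimum at the product end of the path. The calculation finds a reaction energy in electronic energy between the minima at the two ends of the path at B3LYP-D3(BJ)/def2-SVP in the gas phase that comes to 2.4 kcal/mol. With the geometries unchanged, a better level, ωB97M-V/def2-TZVP, gives this step a reaction energy of -3.3 kcal/mol. In electronic energy the step is therefore downhill, not uphill.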